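`[BH3-:6][NH3+:8].CC(C)(C)[C:1](c1ncco1)=[O:2]`

Two bonds have to be made, H8-O2 and H6-C1, and two have to be broken, H8-N8 and B6-H6. Written out with its labels, the reaction is `[BH3-:6][NH3+:8].CC(C)(C)[C:1](c1ncco1)=[O:2]>>[BH2:6][NH2:8].CC(C)(C)[C@H:1](c1ncco1)[OH:2]`. The step drawn here, read from left to right, is a transfer of two hydrogens from an amine borane to a carbonyl group. On the left, `[BH3-:6][NH3+:8]` holds H8 on nitrogen N8 and H6 on boron B6, with B6 and N8 joined to each other. The ketone `CC(C)(C)[C:1](=[O:2])c1ncco1` carries a tert-butyl group and an oxazole ring on its carbonyl carbon C1, and O2 is the carbonyl oxygen. H6 has to travel from B6 to C1, and H8 from N8 to O2. With both hydrogens gone across, C1-O2 drops to a single bond. The right side of the reaction has B6 and N8 with two hydrogens each, and C1 now bears the former H6, the tert-butyl group, the ring and O2, while O2 bears the former H8. What I want from the calculation is a height, and a sequence for these four bonds.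

Barriers are counted from the complex of the two partners; unless something else is named they are given in electronic energy, in the gas phase, at B3LYP-D3(BJ)/def2-SVP. By bond order is meant the Wiberg bond order in the IAO basis, by charge the IAO charge.

Start with the four bonds around H8 and H6. At 24% of the stretch of the path in which the bonds change the electronic energy at B3LYP-D3(BJ)/def2-SVP in the gas phase is 9.4 kcal/mol above the complex of the two partners, with H8-O2 at 1.57 Å (bond order 0.14), H6-C1 at 1.81 Å (0.12), H8-N8 at 1.05 Å (0.76), B6-H6 at 1.24 Å (0.82).

Where on the path does the transition state lie? The transition state lies at 44% of the stretch of the path in which the bonds change. How high is the climb to it? The calculation gives a barrier in electronic energy above the complex of the two partners at B3LYP-D3(BJ)/def2-SVP in the gas phase that comes to 13.5 kcal/mol. Beside it stands a barrier in electronic energy above the complex of the two partners at ωB97M-V/def2-TZVP//B3LYP-D3(BJ)/def2-SVP in the gas phase that comes to 15.5 kcal/mol. How far have the four bonds moved by then? The four forming and breaking bonds have made 39% of their change in bond order at the transition state, on average: by that measure (under 40% early, over 60% late) it is early; where it lies on the way, in per cent of the stretch, is another measure.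

Does H8 leave N8 and reach O2 in one movement, or does one bond change well before the other? Along the path H8-O2 and H8-N8 change together, and at the transition state, H8-O2 and H8-N8 are about equally far along. Which of B6-H6 and H6-C1 has come further at the transition state? B6-H6 and H6-C1 are about equally far along at the transition state. The path has a single stage.

Look again at H8-O2, H6-C1, H8-N8 and B6-H6. At 50% of the stretch of the path in which the bonds change the electronic energy at B3LYP-D3(BJ)/def2-SVP in the gas phase is 11.2 kcal/mol above the complex of the two partners, with H8-O2 at 1.18 Å (bond order 0.48), H6-C1 at 1.28 Å (0.56), H8-N8 at 1.31 Å (0.41), B6-H6 at 1.46 Å (0.36). At 50% of that stretch the path is not yet at its end: the energy there lies 23.9 kcal/mol above the minimum at the product end of the path. Over the whole path the calculation finds a reaction energy in electronic energy between the minima at the two ends of the path at B3LYP-D3(BJ)/def2-SVP in the gas phase that comes to -12.7 kcal/mol.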